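The bonds to be made and broken are read from `[F:5][C:3][F:4].CC(C)(C1OCCO1)[C:6]#[CH:7]>>CC(C)(C1OCCO1)[C:6]1=[CH:7][C@:3]1([F:5])[F:4]`: C3-C7 and C3-C6 form, while C6-C7 remains, drawn triple on the left and double on the right. As drawn, from left to right, this step is an addition of a singlet carbene to an alkyne (a cyclopropene forms). The carbene `[F:5][C:3][F:4]` is difluorocarbene, in which C3 carries F4 and F5 and has no further substituent. The alkyne `[CH:7]#[C:6]C(C)(C)C1OCCO1` is terminal: C7 bears one hydrogen, and C6 bears a carbon with two methyl groups. That carbon also carries a cyclic acetal, a five-membered ring of three carbons and two oxygens, joined through the ring carbon that lies between the two oxygens. The two alkyne carbons therefore differ in what they carry, and C3 is the one atom that bonds to both of them. In the product `CC(C)([C:6]1=[CH:7][C:3]1([F:5])[F:4])C1OCCO1`, C3, C6 and C7 make up a three-membered ring. C3 is the ring carbon with four single bonds, two to fluorine and two to the former alkyne carbons. One level serves throughout, B3LYP-D3(BJ)/def2-SVP, and the energies are electronic; the geometries are those optimised in the gas phase, and a solvent model enters by single-point energies on them; every barrier is taken from the separated molecules. For this step the calculation gives a barrier of 5.3 kcal/mol in the gas phase and of 6.0 kcal/mol in a conductor-like polarizable continuum model of toluene: a change of +0.7 kcal/mol. Looking at all 101 counted steps of this class, the median of the shifts is +0.7 kcal/mol, and +0.5 kcal/mol to +1.0 kcal/mol is the span of eight in ten; this step, itself counted, lies within that span. Where a further step of this class comes in, the barrier in the conductor-like model of toluene is estimated as the one in the gas phase plus 0.7 kcal/mol; the margin on that is 0.3 kcal/mol, the span's greatest distance from the median; the margin tells how well the one medium's barrier can stand in for the other's, nothing on the continuum model's accuracy. For the step at hand, 5.3 kcal/mol plus 0.7 kcal/mol gives 6.0 kcal/mol, the very value computed in the conductor-like model of toluene, to the tenth; without the 0.7 kcal/mol of the rule the gap is 0.7 kcal/mol.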